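Which bonds have to be made and broken in `C/[N:2]=[CH:6]/[C:1](F)=[N+:4]=[N-:7]>>C[n:2]1[cH:6][c:1](F)[n:4][n:7]1`? The step drawn here, read from left to right, is a ring closure of an alpha-diazoimine to a 1,2,3-triazole. N2-N7 is the one bond to make, and no bond has to break outright. The open-chain reactant carries a methyl group on the imine nitrogen N2 and a hydrogen on the imine carbon C6, and a double bond joins N2 and C6. A single bond ties C6 to C1, which bears a fluorine and the diazo group. In that group N4 carries the formal positive charge and the terminal N7 the formal negative one. N2 and N7 are the two ends of a five-atom chain. In the product, N2-N7 closes a five-membered ring with no formal charges. Written with alternating bonds, N2-C6 and C1-N4 each drop to a single bond and C6-C1 rises to a double bond. The geometries come from B3LYP-D3(BJ)/def2-SVP; the barriers, electronic energies in the gas phase, count from the reactant at its lowest located minimum. -1.6 kcal/mol: by so much this step's barrier moves from M06-2X/def2-TZVP, 9.5 kcal/mol, to ωB97M-V/def2-TZVP, 7.9 kcal/mol. In its class, 80 steps computed alike, the same change comes to -2.4 kcal/mol in the median and to between -3.0 kcal/mol and -1.9 kcal/mol in eight of ten: this step lies over the upper end of that span. What carries over to a next step computed alike is the barrier at M06-2X/def2-TZVP plus the class's median, with an allowance of 0.6 kcal/mol, as an estimate of the barrier at ωB97M-V/def2-TZVP: the sum lay that near in eight of ten or more of the steps counted. Taken as it is, this step's barrier at M06-2X/def2-TZVP misses the one at ωB97M-V/def2-TZVP by 1.6 kcal/mol; adding the median gives 7.1 kcal/mol and leaves 0.8 kcal/mol: outside the allowance. This step is one of the 80 steps counted.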